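`C=C[C:5]#[N+:8][O-:7].CS[CH:9]=[CH2:1]>>C=C[C:5]1=[N:8][O:7][C@@H:9](SC)[CH2:1]1`

`CC[C:5]#[N+:8][O-:7].CS[CH:9]=[CH2:1]>>CC[C:5]1=[N:8][O:7][C@@H:9](SC)[CH2:1]1`

The pair shown is made of two reactions of a single class: from left to right as drawn, a 1,3-dipolar cycloaddition of a nitrile oxide to an alkene each time.

The vinyl member and the ethyl member use one alkene, with C1 as its methylene end and C9 carrying the methylthio group, and in both the other molecule on the left-hand side is a nitrile oxide, with the chain C5, N8, O7. On the right-hand side of each stands a single molecule, a five-membered ring built from C5, N8, O7, C9 and C1. The ring has two bonds that the left-hand side lacks: C5-C1 and O7-C9. The C1-C9 double bond drops to a single bond. C5-N8 is a triple bond on the left and a double bond on the right, and the formal charges on N8 and O7 are gone. The one change between the reactions is the group on C5: a vinyl group in the vinyl member, an ethyl group in the ethyl member. On both sides of each reaction that group sits directly on C5, an atom whose bonds change.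

Structures are not part of the comparison: reactants and products are the gas-phase ones in both media; only the medium changes; the reaction energies stay electronic and at B3LYP-D3(BJ)/def2-SVP; for both members the reaction energy is taken between the separate, relaxed molecules of the two sides, right-hand side less left-hand side; which member has the lower, that is the more negative, reaction energy is said only for differences above 1.0 kcal/mol. In the gas phase the reaction energy of the vinyl member is -45.6 kcal/mol and that of the ethyl member -44.6 kcal/mol; neither is named as the lower, since 1.0 kcal/mol is too close to call. Taken in a conductor-like polarizable continuum model of toluene, the reaction energy is -45.6 kcal/mol in the vinyl member's case and -44.2 kcal/mol in the ethyl member's; the two differ by 1.4 kcal/mol, with the vinyl member the lower. The difference, the ethyl member's reaction energy less the vinyl member's, is itself a reaction energy: that of a formal exchange, the ethyl member's reaction run forwards and the vinyl member's run backwards. On going from the gas phase to the conductor-like model of toluene the reaction energy of the vinyl member shifts by 0.0 kcal/mol, the one of the ethyl member by +0.4 kcal/mol: the difference goes from +1.0 kcal/mol to +1.4 kcal/mol, a change of 0.4 kcal/mol. For this class the count runs over 865 pairs, which draw on 961 reactions: 0.3 kcal/mol is the median size of a difference's change, 0.4 kcal/mol that of a reaction energy's shift; in eight pairs out of ten the change is 0.7 kcal/mol or less; for the 624 pairs that can be ranked in the gas phase, the ranking in the conductor-like model of toluene is the same in 589, reversed in none and too close to call in 35; this pair was itself counted. In the case of one more pair from this class, the difference in the gas phase serves as the estimate in the conductor-like model of toluene, to within 0.7 kcal/mol eight times out of ten; the lower member stays the lower in 589 of 624 pairs that can be ranked; one reaction energy alone shifts by 0.4 kcal/mol in the median, more than the 0.3 kcal/mol of a difference but short of double; what is measured is the change of medium, not the error of the continuum model. The rule, applied to this pair, misses by 0.4 kcal/mol, within the 0.7 kcal/mol allowed; no ranking can be given in the gas phase; in the conductor-like model of toluene the vinyl member is the lower.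

How often such an estimate holds was counted on some computed cases of the class; for further cases it may hold less often.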